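Look at the groups on the reacting atoms in `O=C[C:3]#[N+:4][S-:8].COC(=O)[C:2]#[C:6]C(F)(F)F>>COC(=O)[c:2]1[c:3](C=O)[n:4][s:8][c:6]1C(F)(F)F`. As drawn, from left to right, this step is a 1,3-dipolar cycloaddition of a nitrile sulfide to an alkyne.

In the nitrile sulfide, `O=C[C:3]#[N+:4][S-:8]`, you have a chain of three reacting atoms: C3, N4 and S8. C3 carries a formyl group and is triply bonded to N4. N4 carries the formal positive charge, and S8, at the end of the chain, carries the formal negative charge and no further group. Now the partner, `COC(=O)[C:2]#[C:6]C(F)(F)F`. What sits on its two alkyne carbons? C2 carries a methyl ester group, attached through the carbonyl carbon of the ester, and C6 carries a trifluoromethyl group. So the two ends of the triple bond C2-C6 bear different groups.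

Which atoms join? The labels tell you. C3-C2 forms, linking the formyl-bearing carbon of the nitrile sulfide to the ester-bearing carbon of the alkyne. S8-C6 forms, linking the sulfur end of the chain to the carbon with the trifluoromethyl group. Those are the two new bonds, and no bond breaks as drawn. C3-N4 and C2-C6 each start as triple bonds and stand in the product as ring bonds. The formal charges on N4 and S8 are gone.

What is new in `COC(=O)[c:2]1[c:3](C=O)[n:4][s:8][c:6]1C(F)(F)F`? A five-membered ring with nitrogen and sulfur bonded to each other, in which C3 bears the formyl group, C2 the ester group and C6 the trifluoromethyl group.

The geometries come from B3LYP-D3(BJ)/def2-SVP; the barriers, electronic energies in the gas phase, count from the complex of the two partners. The barriers here count from the complex to which the two molecules first bind: at B3LYP-D3(BJ)/def2-SVP it lies 9.0 kcal/mol below them, and from them the barrier would read -0.9 kcal/mol, a negative number. One caution: in a basis of this size each partner borrows the other's basis functions once the two are close, which lowers the complex and the transition state by a few kcal/mol against the separated molecules (basis-set superposition). +0.1 kcal/mol: by so much this step's barrier moves from B3LYP-D3(BJ)/def2-SVP, 8.1 kcal/mol, to B3LYP-D3(BJ)/def2-TZVP, 8.2 kcal/mol. The 363 steps of its class computed alike show +0.5 kcal/mol in the median for that change, eight of ten between -0.4 kcal/mol and +1.0 kcal/mol: this step lies inside that span. A small median move, +0.5 kcal/mol: what counts on a next step of this class computed alike is the allowance, 0.9 kcal/mol around the barrier at B3LYP-D3(BJ)/def2-SVP with the median added: it held in eight of ten or more of these steps. For this step too the sum came within the allowance: 8.6 kcal/mol, 0.4 kcal/mol from its barrier at B3LYP-D3(BJ)/def2-TZVP; taken as it is, the barrier at B3LYP-D3(BJ)/def2-SVP misses that at B3LYP-D3(BJ)/def2-TZVP by 0.1 kcal/mol; this step is one of the 363 steps counted.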